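`CC(C)(C)[N+:4]([B-:9](F)(F)[CH2:8][CH:3]=[CH2:2])=[CH2:6]>>CC(C)(C)[N:4]([B:9](F)F)[CH2:6][CH2:2][CH:3]=[CH2:8]`

`CC(C)[N+:4]([B-:9](F)(F)[CH2:8][CH:3]=[CH2:2])=[CH2:6]>>CC(C)[N:4]([B:9](F)F)[CH2:6][CH2:2][CH:3]=[CH2:8]`

Read from left to right, both reactions drawn here are of one class: each is a transfer of the allyl group from boron to the imine carbon within the adduct of an allylborane with an imine, over a ring of six, giving an aminoborane.

The single change between the two is the group on N4. In the tert-butyl member, N4 carries a carbon with three methyl groups; in the isopropyl member, it carries a carbon with two methyl groups and a hydrogen. Everything else is drawn alike and has the same labels.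

Each reactant is neutral overall, with a formal plus on N4 and a formal minus on B9. N4 is bonded to the varied group, to B9, and by a double bond to the methylene carbon C6. B9 carries two fluorines and the allyl chain, attached through C8; C8 is bonded to C3, and C3 is double-bonded to the terminal carbon C2.

In both reactions, C2-C6 forms and C8-B9 breaks. C2-C3 drops to a single bond, C3-C8 rises to a double bond, and N4-C6 drops to a single bond.

The varied group stands on N4, an atom on neither C2-C6 nor C8-B9. N4 is directly next to C6, one end of the new bond, and to B9, one end of the broken one.

Each product has no formal charges. Its N4 bears the varied group, B9 with its two fluorines, and C6, which starts a four-carbon chain running through C2 and C3 to C8, with the double bond between C3 and C8.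

One set of geometries, from B3LYP-D3(BJ)/def2-SVP, serves both kinds of energy, and the harmonic frequencies come from there too; the level and the medium stay the same throughout: B3LYP-D3(BJ)/def2-SVP, in the gas phase; the zero of both barriers is the reactant at its lowest located minimum; a gap is called only where it is larger than 1.0 kcal/mol; a free energy here means 298.15 K and an ideal gas at 1 atm for every molecule.

In electronic energy one finds a barrier of 13.9 kcal/mol for the tert-butyl member and of 12.5 kcal/mol for the isopropyl member; between the two lies a gap of 1.4 kcal/mol, the isopropyl member being the lower.

The tert-butyl member's barrier stands at 15.4 kcal/mol and the isopropyl member's at 14.7 kcal/mol in free energy: 0.7 kcal/mol apart, and so too close to call.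

From electronic energy to free energy the tert-butyl member's barrier moves by +1.5 kcal/mol and the isopropyl member's by +2.2 kcal/mol; the gap, the isopropyl member's barrier less the tert-butyl member's, goes from -1.4 kcal/mol to -0.7 kcal/mol: a move of 0.7 kcal/mol.

Across 101 counted pairs of 97 reactions in this class, a single barrier moves by a median of 1.6 kcal/mol, the gap of a pair by a median of 0.3 kcal/mol, signs left aside; eight of ten gaps stay within 0.7 kcal/mol; of the 71 pairs whose gap is called in electronic energy, the order in free energy is the same in 64, the reverse in none and too close to call in 7; the count takes in this pair too.

Turning to a further pair of the class, take the gap in electronic energy as the estimate of the gap in free energy, usually to within 0.7 kcal/mol; against a gap's 0.3 kcal/mol, a barrier's own median move is 1.6 kcal/mol: twice as much or more; what is counted is what the change of the kind of energy does to a pair's gap, not the error of the harmonic treatment.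

For this pair the gap's move is 0.7 kcal/mol: within the 0.7 kcal/mol that covers eight cases of ten; the isopropyl member has the lower barrier in electronic energy; in free energy the two are too close to call.

How often such an estimate holds was counted on some computed cases of the class; for further cases it may hold less often.

Each member's transition state is a boat; the chair paths are not compared here.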